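The question is what the step `COC(OC)[C:2](C)(C)[c:3]1[n:9][o:1][c:5](=O)[o:4]1>>COC(OC)[C:2](C)(C)[N:9]=[C:3]=[O:4].O=[C:5]=[O:1]` changes at its labelled atoms, and where that step stands in its class. The carbon C2 bears two methyl groups and a dimethoxymethyl group, and it is also bonded to C3, a ring carbon of `COC(OC)[C:2](C)(C)[c:3]1[n:9][o:1][c:5](=O)[o:4]1`. As drawn, from left to right, this step is a loss of carbon dioxide from a dioxazolone to an isocyanate (the Lossen type). The ring of the reactant is five-membered. Its atoms run from C3 through N9, O1 and C5 to O4, and O4 is bonded back to C3. C5 also carries a carbonyl oxygen outside the ring. The product side holds two molecules. The isocyanate `COC(OC)[C:2](C)(C)[N:9]=[C:3]=[O:4]` has C2 on N9, with N9 bonded to C3 and C3 bonded to O4. The carbon dioxide `O=[C:5]=[O:1]` consists of C5, O1 and the carbonyl oxygen. One new bond appears: C2-N9 forms. C2 passes from C3 to N9 and takes its three groups with it. Three bonds break: C2-C3, N9-O1 and C5-O4. C3-O4 rises to a double bond, and O1-C5 rises to a double bond. On the product side, C3 has N9 and O4 as its two neighbours. The comparison is of electronic energies in the gas phase; each reaction energy is taken between the separate, relaxed molecules of the two sides; both levels are run on one set of geometries, from B3LYP-D3(BJ)/def2-SVP. This step's reaction energy reads -42.3 kcal/mol at B3LYP-D3(BJ)/def2-SVP and -46.7 kcal/mol at B3LYP-D3(BJ)/def2-TZVP; the shift is -4.4 kcal/mol. For this class (256 counted steps), the same change of level shifts the reaction energy by -3.9 kcal/mol in the median, by -4.5 kcal/mol to -3.5 kcal/mol in eight of ten; this step, one of those counted, lies inside that span. On a further step of the class, the estimate of the reaction energy at B3LYP-D3(BJ)/def2-TZVP is the value at B3LYP-D3(BJ)/def2-SVP less 3.9 kcal/mol; the margin is 0.6 kcal/mol (how far the span above reaches from its median); such a margin covers the move from one level to the other and says nothing of the error left at the second. This step by the rule: -42.3 kcal/mol less 3.9 kcal/mol comes to -46.2 kcal/mol, against -46.7 kcal/mol at B3LYP-D3(BJ)/def2-TZVP, 0.5 kcal/mol away, inside the margin.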